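On the left of `FC(F)(F)[C:4]#[N+:1][O-:7].C[C:2](c1ncco1)=[O:6]>>C[C@:2]1(c2ncco2)[O:7][N:1]=[C:4](C(F)(F)F)[O:6]1`, C4 carries a trifluoromethyl group and is triply bonded to N1, and N1 carries O7. C2 carries a methyl group, an oxazole ring and a double bond to O6; the oxazole is attached through its carbon between ring oxygen and ring nitrogen.

As drawn, from left to right, this step is a 1,3-dipolar cycloaddition of a nitrile oxide to a carbonyl group.

Which molecules stand on each side? The left side has two: the nitrile oxide `[O-:7][N+:1]#[C:4]C(F)(F)F`, with a formal positive charge on N1 and a formal negative charge on O7, and the ketone `CC(=O)c1ncco1`. The right side has one molecule, `C[C@]1(c2ncco2)ON=C(C(F)(F)F)O1`, and it bears no formal charges.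

Which bonds are new on the product side? C4-O6 forms, joining the nitrile carbon to the ketone oxygen. O7-C2 forms, joining the oxygen of the nitrile oxide to the carbonyl carbon. Two bonds form, and none breaks.

Which drawn bonds keep their atoms but change their multiplicity? O6-C2 drops to a single bond. C4-N1 is triple on the left and double on the right.

What ring appears? The product holds a five-membered ring of two carbons, two oxygens and one nitrogen. Its sequence of atoms is C2, O7, N1, C4, O6, and O6 is bonded back to C2.

What does C2 carry on the product side? It bears four different partners: the methyl group, the oxazole ring, O6 and O7. The drawing gives this stereocentre one configuration.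

The energies are electronic, in the gas phase; both levels are run on one set of geometries, from B3LYP-D3(BJ)/def2-SVP; each reaction energy is taken between the separate, relaxed molecules of the two sides.

This step's reaction energy is -37.5 kcal/mol at M06-2X/def2-TZVP and -39.5 kcal/mol at ωB97M-V/def2-TZVP, a shift of -2.0 kcal/mol.

Within the class, over 73 counted steps, shifts run from -2.7 kcal/mol to -1.2 kcal/mol in eight cases of ten, with a median of -2.1 kcal/mol; among those counted, this step lies inside that span.

For a further step of this class, take 2.1 kcal/mol off the value at M06-2X/def2-TZVP, and the result estimates its reaction energy at ωB97M-V/def2-TZVP, usually to within 0.9 kcal/mol, that span's farthest reach from its median; such a margin covers the move from one level to the other and says nothing of the error left at the second.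

Applied to this step, the rule turns -37.5 kcal/mol into -39.6 kcal/mol (less 2.1 kcal/mol); at ωB97M-V/def2-TZVP the calculation gives -39.5 kcal/mol, a gap of 0.1 kcal/mol, inside the margin.

How often such an estimate holds was counted on some computed cases of the class; for further cases it may hold less often.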